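Look first at what stays the same in both reactions. The diene is `[CH2:1]=[CH:9][C:7](=[CH2:4])Br` each time, with bromine on C7, and each time an aldehyde adds across the diene's two ends. Here is one of the pair as drawn: `Br[C:7]([CH:9]=[CH2:1])=[CH2:4].O=[N+]([O-])c1ccc(C[CH:8]=[O:5])cc1>>O=[N+]([O-])c1ccc(C[C@@H:8]2[CH2:1][CH:9]=[C:7](Br)[CH2:4][O:5]2)cc1`. Read the labels with me. Two bonds form, C1-C8 and C4-O5, and they close a six-membered ring of C8, C1, C9, C7, C4 and O5. C9-C7 rises to a double bond, while C1-C9, C7-C4 and C8-O5 each drop to a single bond. All of this is common to both reactions.

Now the one change. The aldehyde of the 4-nitrophenyl member is `[O:5]=[CH:8]Cc1ccc([N+](=O)[O-])cc1`, and that of the benzyl member is `[O:5]=[CH:8]CCc1ccccc1`. Where does the difference sit? In both aldehydes C8 carries a methylene group, and the 4-nitrophenyl or benzyl group hangs on that methylene. So the change is not on C8, an atom of a forming bond, but on the atom next to it. What can you ask of such a change? Does it reach the barrier? Does it reach the way the two new bonds form?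

Take the barrier, and fix the convention for it: unless something else is named, barriers are counted from the separated molecules and given in electronic energy, in the gas phase, at ωB97M-V/def2-TZVP//B3LYP-D3(BJ)/def2-SVP. How high is it in each member? In the calculation, from the benzyl member to the 4-nitrophenyl member the barrier in electronic energy above the separated molecules at ωB97M-V/def2-TZVP//B3LYP-D3(BJ)/def2-SVP in the gas phase goes down by 4.4 kcal/mol, from 28.2 kcal/mol to 23.8 kcal/mol.

Now step up to the two transition states. In each, the reacting atoms form a ring of six, and the shape is endo for both members. Bond orders come next, and here the bond orders are of Wiberg's kind, in the IAO basis, at B3LYP-D3(BJ)/def2-SVP. Where on the path does each saddle point stand? Computed for this pair, the transition state is central in both members.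

Start with C1-C8, the new bond at the carbon that carries the changed chain. How far has it come in each member? Then take C4-O5, at the oxygen end of the aldehyde, and put the same question to it. For these bonds, the two members are about the same in the mean share of their change in bond order that the two forming bonds have made, the share of its change in bond order that C1-C8 has made and the share of its change in bond order that C4-O5 has made, all at the transition state.

How evenly do the two bonds change? Here you can set the members side by side: the synchronicity at the transition state of the 4-nitrophenyl member, 0.86, is smaller than that at the transition state of the benzyl member, 0.95.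

And where does the step end? For the two drawn rings, the reaction energy in electronic energy between the separate, relaxed molecules of the two sides at ωB97M-V/def2-TZVP//B3LYP-D3(BJ)/def2-SVP in the gas phase for the benzyl member, -29.7 kcal/mol, and that for the 4-nitrophenyl member, -30.4 kcal/mol, are about the same.

Finally, a second pair of barriers, for you to weigh against the first: the barrier in electronic energy above the separated molecules at B3LYP-D3(BJ)/def2-SVP in the gas phase for the benzyl member, 22.2 kcal/mol, is higher than that for the 4-nitrophenyl member, 16.8 kcal/mol.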